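Which groups sit on the reacting atoms in `Fc1ccc([N:7]=[N+:4]=[N-:5])cc1.FC(F)C[C:2]#[CH:1]>>Fc1ccc(-[n:7]2[n:4][n:5][cH:1][c:2]2CC(F)F)cc1`? N7 of the azide carries the para-fluorophenyl ring, N4 stands in the middle of the chain, and N5 is its open end. C2 of the alkyne carries a methylene group, which is joined to a carbon bearing the two fluorines. C1 carries a hydrogen.

The step drawn here, read from left to right, is a 1,3-dipolar cycloaddition of an azide to an alkyne.

Which bonds must form? Two bonds form, N7-C2 and N5-C1, and the product holds a five-membered ring of N7, N4, N5, C1 and C2.

How high should the climb be? The forecaster reasoned that the fluorophenyl group would change the reactivity of the azide mildly. It reasoned that the two fluorines would pull on the alkyne a little, and that the methylene would mute this pull. The forecaster concluded that the barrier should be that of two unactivated partners with no strong push-pull pairing. It expected the aryl group beside C2 to nudge the barrier upward.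

And the energy of the whole step? The forecaster reasoned that the reaction would trade two pi bonds for two sigma bonds. The consumed azide should give up its considerable internal energy, and the new ring should add to the gain. The forecaster concluded that the step should run downhill.

Now the calculation. Unless something else is named, barriers are counted from the separated molecules and given in electronic energy, in the gas phase, at ωB97M-V/def2-TZVP//B3LYP-D3(BJ)/def2-SVP. On that footing the saddle point stands at a barrier of 19.4 kcal/mol at ωB97M-V/def2-TZVP//B3LYP-D3(BJ)/def2-SVP in the gas phase, in electronic energy, above the separated molecules. The blind forecast of 25.0 kcal/mol for the barrier in electronic energy above the separated molecules at ωB97M-V/def2-TZVP//B3LYP-D3(BJ)/def2-SVP in the gas phase lies 5.6 kcal/mol over the calculated value.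

Where else can the count begin? The two partners also form a complex, and that minimum is a starting point of its own. Seen from there, the step carries a barrier of 24.5 kcal/mol at ωB97M-V/def2-TZVP//B3LYP-D3(BJ)/def2-SVP in the gas phase, in electronic energy, above the complex of the two partners.

What does the choice of level do? Level after level on the same structures (the saddle point and the minima on both sides, from B3LYP-D3(BJ)/def2-SVP), the barrier in electronic energy above the separated molecules in the gas phase reads 13.6 kcal/mol at B3LYP-D3(BJ)/def2-SVP, 16.4 kcal/mol at PBE0-D3(BJ)/def2-TZVP, 18.9 kcal/mol at ωB97X-D/6-311+G(d,p) and 19.4 kcal/mol at ωB97M-V/def2-TZVP. Set against the level of the geometry, from B3LYP-D3(BJ)/def2-SVP to PBE0-D3(BJ)/def2-TZVP//B3LYP-D3(BJ)/def2-SVP the barrier, counted from the separated molecules, rises by 2.8 kcal/mol; both barriers are in electronic energy in the gas phase. Against that same level, from B3LYP-D3(BJ)/def2-SVP to ωB97X-D/6-311+G(d,p)//B3LYP-D3(BJ)/def2-SVP the barrier, counted from the separated molecules, rises by 5.3 kcal/mol; both barriers are in electronic energy in the gas phase.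

What does a surrounding medium do? For acetonitrile, the barrier, counted from the separated molecules, rises by 1.6 kcal/mol on the way from the gas phase into a conductor-like polarizable continuum model of acetonitrile, at B3LYP-D3(BJ)/def2-SVP, in electronic energy. Acetonitrile appears again, and the barrier, counted from the separated molecules, moves by 0.6 kcal/mol on the way from the gas phase into the SMD (solvation model based on density) continuum model of acetonitrile, at B3LYP-D3(BJ)/def2-SVP, in electronic energy: the two values count as about the same. Toluene comes next, and the barrier, counted from the separated molecules, moves by 0.9 kcal/mol on the way from the gas phase into a conductor-like polarizable continuum model of toluene, at B3LYP-D3(BJ)/def2-SVP, in electronic energy: the two values count as about the same. Toluene comes up once more, and the barrier, counted from the separated molecules, moves by 0.0 kcal/mol on the way from the gas phase into the SMD (solvation model based on density) continuum model of toluene, at B3LYP-D3(BJ)/def2-SVP, in electronic energy: the two values count as about the same.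

Where does the step lead? The step has a reaction energy of -71.6 kcal/mol at ωB97M-V/def2-TZVP//B3LYP-D3(BJ)/def2-SVP in the gas phase, in electronic energy, between the separate, relaxed molecules of the two sides. The blind forecast of -56.0 kcal/mol for the reaction energy in electronic energy between the separate, relaxed molecules of the two sides at ωB97M-V/def2-TZVP//B3LYP-D3(BJ)/def2-SVP in the gas phase lies 15.6 kcal/mol over the calculated value. The path has a reaction energy of -65.1 kcal/mol at ωB97M-V/def2-TZVP//B3LYP-D3(BJ)/def2-SVP in the gas phase, in electronic energy, between the minima at the two ends of the path. The same path shows a reaction energy of -63.0 kcal/mol at B3LYP-D3(BJ)/def2-SVP in the gas phase, in electronic energy, between the minima at the two ends of the path.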